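`C=[CH:7][NH2:1].N/[CH:6]=[CH:5]\O`

An amino group and a methylene end both sit on C7 of vinylamine, which also bears H7, while the partner, an aminoethenol, carries a hydroxyl group on C5 and an amino group on C6, drawn on the same side of their double bond: `C=[CH:7][NH2:1].N/[CH:6]=[CH:5]\O>>C=[C:7]=[NH:1].N[CH2:6][CH2:5]O`.

The class of this step gathers steps that start from two molecules, drawn from a public data set and recomputed at one level, in each of which, as here, two carbon-hydrogen bonds form, a carbon-hydrogen bond breaks, a hydrogen-nitrogen bond breaks, a carbon-nitrogen single bond becomes a double bond and a carbon-carbon double bond becomes a single bond. The sorting looks at the changing bonds and at which of them share an atom, at nothing beyond in the molecules; the members hold up to 10 non-hydrogen atoms.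

In vinylamine the nitrogen N1 bears H1 and a further hydrogen, and the double bond runs from C7 to the methylene end. In aminoethenol, C5 and C6 each bear one hydrogen. Vinylamine gives up two hydrogens in this step, and aminoethenol receives them. C7-H7 breaks and C5-H7 forms. N1-H1 breaks and C6-H1 forms. In the same step N1-C7 rises to a double bond and C5-C6 drops to a single bond. At the saddle point C5, H7, C7, N1, H1 and C6 form a ring of six atoms. The new molecules are a ketenimine and aminoethanol. In the ketenimine, C7 bears no hydrogen and stands between two double bonds, one to the methylene end and one to N1, and N1 bears one hydrogen. In aminoethanol, C5 and C6 each bear two hydrogens beside the hydroxyl group and the amino group.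

B3LYP-D3(BJ)/def2-SVP for energies, geometries and harmonic frequencies alike, ideal gases at 298.15 K and 1 atm each; in this class two molecules meet at the saddle point, and barriers count from the separated molecules. A Gibbs free energy of activation adds to the electronic barrier the changes in zero-point energy, thermal enthalpy and, times minus the temperature, entropy. +7.9 kcal/mol: that is the correction of this step, whose barrier is 54.6 kcal/mol in electronic energy and 62.5 kcal/mol in free energy. Two molecules become one unit at the saddle point, so free motion turns into vibration: the entropy term alone comes to +12.0 kcal/mol. The class is counted over 51 steps: their median correction is +8.4 kcal/mol, and four in five of them fall between +7.5 kcal/mol and +9.2 kcal/mol; the step told here lies inside that range. With only the electronic barrier of a further step in hand: add 8.4 kcal/mol, keep 0.9 kcal/mol as margin; at least four of five counted steps lay inside. The rule's answer for this step is 63.0 kcal/mol, the calculated barrier 62.5 kcal/mol; they part by 0.5 kcal/mol: inside the margin. B3LYP-D3(BJ)/def2-SVP puts this step's electronic barrier too low: on the same geometries ωB97M-V/def2-TZVP gives 63.7 kcal/mol.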